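`COc1cccc([C:2]2=[CH:6][CH2:7][C:4](=[O:5])[C@H:9]2C)c1`

Around the carbonyl carbon C4 of the five-membered ring in `COc1cccc([C:2]2=[CH:6][CH2:7][C:4](=[O:5])[C@H:9]2C)c1>>COc1cccc(/[C:2]([CH:6]=[CH2:7])=[CH:9]\C)c1.[C-:4]#[O+:5]` stand two different neighbours: C7 is a methylene carbon, and C9 is a methine carbon that carries a methyl group and a defined configuration. Next to C9 lies C2, which bears the methoxy-substituted phenyl ring and is joined by the ring double bond to C6, and C6 is attached to C7. C7-C4 and C9-C4 both break and C4-O5 rises to a triple bond, so C4 leaves with O5 as carbon monoxide. In the chain that remains, C6-C2 drops to a single bond, while C7-C6 rises to a double bond and C2-C9 rises to a double bond. The phenyl ring stays on C2 and the methyl group stays on C9, which gives the diene `C=C/C(=C/C)c1cccc(OC)c1` beside `[C-]#[O+]`. The step drawn here, read from left to right, is a cheletropic loss of carbon monoxide from a cyclic ketone to a diene.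

The drawing carries no energy. How high does the saddle point stand above the ketone? What energy separates the ketone from the diene and carbon monoxide? And how far do these two numbers differ from one level of theory to another?

The saddle point and the minima on both sides were optimised at B3LYP-D3(BJ)/def2-SVP, and every other level named below is a single point on those structures. Throughout, energies are given in electronic energy at B3LYP-D3(BJ)/def2-SVP in the gas phase, unless something else is named, and a barrier is counted from the reactant at its lowest located minimum. For this step the calculation finds a 53.6 kcal/mol barrier in electronic energy above the reactant at its lowest located minimum at B3LYP-D3(BJ)/def2-SVP in the gas phase. Between the ketone and its products it has a reaction energy of 30.6 kcal/mol in electronic energy between the separate, relaxed molecules of the two sides at B3LYP-D3(BJ)/def2-SVP in the gas phase.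

The first comparison keeps the basis set of the optimisation and takes away the dispersion term. This single point yields a 54.8 kcal/mol barrier in electronic energy above the reactant at its lowest located minimum at B3LYP/def2-SVP//B3LYP-D3(BJ)/def2-SVP in the gas phase. For the two sides of the step it comes to a reaction energy of 27.2 kcal/mol in electronic energy between the separate, relaxed molecules of the two sides at B3LYP/def2-SVP//B3LYP-D3(BJ)/def2-SVP in the gas phase. At B3LYP-D3(BJ)/def2-SVP, in electronic energy, the D3(BJ) dispersion term lowers the barrier, counted from the reactant at its lowest located minimum, by 1.2 kcal/mol.

The next level brings another functional and another basis set at once. On the same structures, the step now has a 53.4 kcal/mol barrier in electronic energy above the reactant at its lowest located minimum at M06-2X/6-311+G(d,p)//B3LYP-D3(BJ)/def2-SVP in the gas phase. The two sides are separated by a reaction energy of 24.8 kcal/mol in electronic energy between the separate, relaxed molecules of the two sides at M06-2X/6-311+G(d,p)//B3LYP-D3(BJ)/def2-SVP in the gas phase. Going from B3LYP-D3(BJ)/def2-SVP to M06-2X/6-311+G(d,p)//B3LYP-D3(BJ)/def2-SVP, in electronic energy in the gas phase, moves the barrier, counted from the reactant at its lowest located minimum, by 0.2 kcal/mol, which counts as about the same.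

One level remains, with a third functional, a dispersion term and a third basis set. Its single points give a 56.6 kcal/mol barrier in electronic energy above the reactant at its lowest located minimum at PBE0-D3(BJ)/def2-TZVP//B3LYP-D3(BJ)/def2-SVP in the gas phase. The ketone and its products then stand at a reaction energy of 34.9 kcal/mol in electronic energy between the separate, relaxed molecules of the two sides at PBE0-D3(BJ)/def2-TZVP//B3LYP-D3(BJ)/def2-SVP in the gas phase. Going from B3LYP-D3(BJ)/def2-SVP to PBE0-D3(BJ)/def2-TZVP//B3LYP-D3(BJ)/def2-SVP, in electronic energy in the gas phase, raises the barrier, counted from the reactant at its lowest located minimum, by 3.0 kcal/mol.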